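`COC(=O)O[C:5]1=[CH:9][O:3][C:1]1(C)C`

Two methyl groups sit on C1 and a methyl carbonate group sits on C5, joined to it through an oxygen atom, in the reaction `COC(=O)O[C:5]1=[CH:9][O:3][C:1]1(C)C>>COC(=O)O[C:5]([CH:9]=[O:3])=[C:1](C)C`. As drawn, from left to right, this step is a four-electron ring opening of a 2H-oxete. The reactant is a four-membered ring of three carbons and one oxygen, with one carbon-carbon double bond in the ring. Within it, C5 is doubly bonded to C9, C9 carries one hydrogen and a single bond to O3, O3 is singly bonded to C1, and C1 is singly bonded to C5. The carbonyl carbon of the methyl carbonate group stands one oxygen away from C5, and C5 itself carries no hydrogen. The product is an open-chain aldehyde with no ring. In it, C9 is the aldehyde carbon and O3 its carbonyl oxygen, while C5 bears the aldehyde group and the methyl carbonate group and is doubly bonded to C1. The product side holds no bond between atoms that are unbonded in the reactant. O3-C1 breaks. In the drawing, C9-O3 rises to a double bond, C5-C1 rises to a double bond, and C9-C5 drops to a single bond. By reaction energy is meant the difference between the reactant and the product, each at its lowest located minimum; the two levels differ in how the energy is computed, not in the structures: the geometries are those of B3LYP-D3(BJ)/def2-SVP; the energies are electronic, in the gas phase. The reaction energy of this step is -28.0 kcal/mol at B3LYP-D3(BJ)/def2-SVP, -24.5 kcal/mol at ωB97M-V/def2-TZVP; the shift is +3.5 kcal/mol. Within the class, over 319 counted steps, the median shift is +4.3 kcal/mol and eight of ten fall between +2.6 kcal/mol and +5.8 kcal/mol; this step, one of those counted, lies inside that span. Given a further step of the class, add 4.3 kcal/mol to the value at B3LYP-D3(BJ)/def2-SVP, and the result estimates that step's reaction energy at ωB97M-V/def2-TZVP, usually to within 1.7 kcal/mol (how far that span reaches from its median); that margin is on the change of level alone. For this step the rule yields -28.0 kcal/mol plus 4.3 kcal/mol, that is -23.7 kcal/mol, against -24.5 kcal/mol at ωB97M-V/def2-TZVP, 0.8 kcal/mol away, inside the margin.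

How often such an estimate holds was counted on some computed cases of the class; for further cases it may hold less often.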